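Step to work through: `C1(CCN(CC1)C)c1c(OC)cc(c(C(/[CH:7]=[CH:8]/c2c(cccc2)F)=O)c1)OC.[cH:3]1[cH:6]o[cH:9][cH:5]1>>O(C)c1c(cc(c(c1)OC)C1CCN(C)CC1)C([C@H:7]1[C@@H:8]([C@H:6]2O[C@@H:9]1[CH:5]=[CH:3]2)c1ccccc1F)=O`.

On first sight the forecaster thought the furan a poor diene because the step would sacrifice the stabilisation of its ring. The forecaster saw the structures, the changing bonds, the method and the questions, but no number. The forecaster judged the substrate only moderately activated by its single ketone. The forecaster reasoned that the aryl group on C8 would make matters worse because conjugation on both sides of the alkene should be partly lost at the saddle point. The dimethoxyaryl ring was thought to donate into the carbonyl group and slightly weaken its pull. The forecaster argued that the ortho fluorine would add only a small inductive effect.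

Then the other side of the ledger. The forecaster reasoned that an electronic barrier counted from the separated molecules would carry no entropy penalty. The forecaster expected dispersion attraction from the large aromatic substituents to pull the transition state down. The forecaster weighed these against the earlier points and concluded with one figure for the barrier.

For the shape of the transition state, the forecaster expected the two new bonds to be uneven. The forecaster reasoned that the furan would donate electron density into the substrate. It reasoned that the largest acceptor coefficient would lie on C8 and that C8-C6 should run ahead. Charge should then sit on C7 and spread into the carbonyl group, while C9 should gain oxocarbenium-like stabilisation. The aryl group on C8 should hinder approach there and moderate the unevenness. The forecaster guessed one length for C8-C6 and a longer one for C7-C9.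

Now the drawing itself. Read left to right, the step is a Diels-Alder reaction. C7 carries the carbonyl group and C8 the fluorophenyl ring, while C6 and C9 are the furan carbons next to oxygen. The drawing has C8-C6 and C7-C9 forming. C7-C8 turns into a single bond. C6-C3 and C5-C9 each drop to a single bond, and C3-C5 rises to a double bond. In the product the furan oxygen bridges C6 and C9.

How high is the climb? The zero is the separated molecules, with gas-phase electronic energy. Behind both geometries and energies stands OrbMol v2, which is a neural network potential. The potential aims to copy ωB97M-V with def2-TZVPD. Energies and geometries both include a correction from a small network taught on like steps at the potential's target DFT level. The calculation returns a barrier of 18.9 kcal/mol. The blind guess of 20.0 kcal/mol for the barrier lies 1.1 kcal/mol over the calculated value. The barrier belongs to a single initial conformer.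

For the step as a whole there is a -10.1 kcal/mol reaction energy between the separated, relaxed molecules of the two sides.

Next, the new bonds in the product, which has C8-C6 measuring 1.57 Å at the path's product end and C7-C9 measuring 1.57 Å at the path's end.

Bond orders come next. GFN2-xTB gave both the charges and the Wiberg bond orders. The old alkene at the saddle point has a C7-C8 bond order of 1.38 at the saddle. Around the furan ring the picture holds a C6-C3 bond order of 1.28, a C3-C5 bond order of 1.56 and a C5-C9 bond order of 1.30. The new bonds there carry a C8-C6 bond order of 0.39 and a C7-C9 bond order of 0.35.

Last, the distances. The computed saddle point shows a C8-C6 separation of 2.07 Å. The forecast of 2.08 Å for C8-C6 is 0.01 Å longer than the calculated value. Its partner bond shows C7-C9 at 2.13 Å in the transition state. The guess of 2.36 Å for C7-C9 is 0.23 Å longer than the calculated value. The carbonyl group on the alkene lies away from the diene (exo), and the other approach is not told here.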